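Study notes, ketene step. The forecaster got the structures, the bonds that change, the level and the medium, and nothing else: no energy, no length and no charge from the calculation.

The step as drawn: `CC(Cl)=[C:8]=[O:6].CC[C:4](C)=[C:7]=O>>CC[C@@:4]1(C)/[C:8](=C(/C)Cl)[O:6][C:7]1=O`. As drawn, from left to right, this step is a [2+2] cycloaddition of two ketenes to a 4-alkylidene beta-lactone (the diketene type). Partner A is `CC(Cl)=[C:8]=[O:6]`, which bears O6 and C8, and partner B is `CC[C:4](C)=[C:7]=O`, which bears C4 and C7.

Reading the drawing: C8 is the central carbon of partner A, double-bonded to O6 and to the carbon that bears chlorine and methyl. C7 is the central carbon of partner B, double-bonded to C4 and to its own oxygen. C4 carries the ethyl and the methyl group. C4-C8 and C7-O6 are the two new bonds, while C4-C7 drops to a single bond and C8-O6 drops to a single bond. The product as drawn has a four-membered ring, with a ring carbonyl and an exocyclic double bond to the carbon that bears chlorine.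

The forecaster reasoned that chlorine would draw electron density away and make C8 the most electrophilic site. It reasoned that the ethyl and methyl groups would make C4 the natural nucleophile. The forecaster concluded that C4-C8 should form well ahead of C7-O6, so the first should be short at the saddle point and the second should still be long. The forecaster thought a quaternary carbon at C4 and a four-membered lactone ring would cost energy. It expected chlorine and the alkyl groups to give some of that back, and it guessed a barrier from that balance. The forecaster judged that the transition state would be central overall, with one bond advanced and the other long.

Now the calculation, item by item. The optimised saddle point has C4-C8 at 1.73 Å at the transition state. The forecast of 2.05 Å for C4-C8 is 0.32 Å longer than the calculated value. At the oxygen end the structure has C7-O6 at 2.62 Å; the forecast of 2.45 Å for C7-O6 is 0.17 Å shorter than the calculated value. For scale, the finished ring has C4-C8 at 1.51 Å at the product end of the path and C7-O6 at 1.40 Å.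

Now the energy. The level is ωB97M-V/def2-TZVP//B3LYP-D3(BJ)/def2-SVP in the gas phase and the energies are given in electronic energy, unless something else is named; a barrier is counted from the separated molecules. Split the saddle point into its two partners: the electronic distortion energy of partner A at B3LYP-D3(BJ)/def2-SVP in the gas phase, 36.1 kcal/mol, is larger than that of partner B, 14.7 kcal/mol. Set against that cost comes an electronic interaction energy of -39.0 kcal/mol between the two distorted partners at the transition state at B3LYP-D3(BJ)/def2-SVP in the gas phase. The 36.1 kcal/mol of electronic energy to distort partner A, the 14.7 kcal/mol of electronic energy to distort partner B and the electronic interaction energy of -39.0 kcal/mol between them add up to the barrier of 11.8 kcal/mol in electronic energy above the separated molecules at B3LYP-D3(BJ)/def2-SVP in the gas phase. The climb to keep in these notes is a barrier of 14.4 kcal/mol in electronic energy above the separated molecules at ωB97M-V/def2-TZVP//B3LYP-D3(BJ)/def2-SVP in the gas phase. The blind forecast of 28.0 kcal/mol for the barrier in electronic energy above the separated molecules at ωB97M-V/def2-TZVP//B3LYP-D3(BJ)/def2-SVP in the gas phase lies 13.6 kcal/mol over the calculated value. The full step, from start to finish, carries a -42.9 kcal/mol reaction energy in electronic energy between the separate, relaxed molecules of the two sides at ωB97M-V/def2-TZVP//B3LYP-D3(BJ)/def2-SVP in the gas phase.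

Now the orbitals of the two partners. The gap from the HOMO of partner B to the LUMO of partner A at B3LYP-D3(BJ)/def2-SVP, 4.0 eV, is smaller than the gap from the HOMO of partner A to the LUMO of partner B at B3LYP-D3(BJ)/def2-SVP, 5.4 eV. Charge and bond order need their definition here: bond orders are Wiberg bond orders in the IAO basis and charges are IAO charges, at B3LYP-D3(BJ)/def2-SVP. Across the saddle point, partner A has taken up 0.49 e of charge at the transition state, and partner B has given up 0.49 e of charge at the transition state.

Among the new bonds the structure has C4-C8 with a bond order of 0.65 at the transition state and C7-O6 with a bond order of 0.09. The drawn double bonds of the ketenes appear as C4-C7 with a bond order of 1.20 and C8-O6 with a bond order of 1.50. Counted as progress, C4-C8 has made 67% of its change in bond order, and C7-O6 has made 9% of its change in bond order. On average the two forming bonds stand at 38% of their change in bond order. The balance between the pair comes out as a synchronicity of 0.23 at the transition state. As for the place of the saddle point on the path, the blind forecast that the transition state would be central does not hold: the saddle point is early.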